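Question: for the shift of the acetyl group from one end of an allene to the other, `C[C:7](=O)[C:4](C)=[C:3]=[CH:5]C>>C[C:7](=O)[CH:5](C)[C:3]#[C:4]C`, how high is the barrier, how long are the two changing bonds at the transition state, and where on the path does that transition state lie?

The forecaster could see the two drawn structures, the list of bonds that change, the level and the medium. It could see no energy, no distance and no bond order from the calculation. What the structures show is this. In the reactant `C[CH:5]=[C:3]=[C:4](C)[C:7](C)=O` the carbonyl carbon C7 is bonded to C4, one terminus of the allene. C4 also carries a methyl group. C3 is the middle carbon of the allene, and C5 is the other terminus, with one hydrogen and one methyl group. In the product `C[C:4]#[C:3][CH:5](C)[C:7](C)=O` the acetyl group stands on C5. The bond C7-C4 breaks and the bond C7-C5 forms. C4 and C3 are drawn with a triple bond in the product, while C5 and C3 are drawn with a single bond. The reacting atoms C7, C4, C3 and C5 form a ring of four atoms at the transition state.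

From this the forecaster reasoned toward the barrier. It reasoned that C4 and C5 both hang on C3, so that the acetyl group would only have to swing across C3. The forecaster pictured a migration with no leaving group and no charged intermediate, in which C7 would be partly bonded to both termini. The forecaster judged such a shift of a carbon substituent to be awkward for the orbitals, and it thought that a trigonal C7 could not easily make up for this by inverting. Some help was expected from the carbonyl pi system and from the second pi bond of the allene, but the barrier was expected to stay above that of ordinary pericyclic rearrangements.

On the position of the transition state the forecaster argued from the balance of the two sides. It reasoned that the reactant would lose the conjugation of carbonyl and allene, while the product should profit from an alkyne in place of an allene. The forecaster concluded that the step should be close to thermoneutral and that the transition state should therefore be central. Both changing bonds were expected to be stretched beyond a normal single bond and to be close to each other in length, with C7-C5 guessed the shorter of the two.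

Now the geometry of the optimised saddle point. The forming bond starts from nothing and ends as C7-C5 measuring 1.55 Å at the product end of the path. In between, the calculation finds C7-C5 measuring 2.10 Å at the transition state. The forecast of 2.10 Å for C7-C5 was exactly right, which counts as a hit. The breaking bond begins as C7-C4 measuring 1.50 Å at the reactant end of the path. The saddle point has C7-C4 measuring 2.02 Å at the transition state. For this distance, the forecast of 2.15 Å for C7-C4 was 0.13 Å too long, which counts as a hit. The guess that C7-C5 would be the shorter of the two bonds, however, did not hold. The structure is a true saddle point with a single imaginary frequency of 632i cm-1, and in that mode C7-C4 makes up 56% of the stretching of the two forming and breaking bonds in the imaginary mode.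

How far have the bonds come in terms of electrons? A word on the terms: by bond order is meant the Wiberg bond order in the IAO basis, by charge the IAO charge, at B3LYP-D3(BJ)/def2-SVP. The computed structure shows C7-C5 with a bond order of 0.37 at the transition state and C7-C4 with a bond order of 0.37. The allene skeleton has C4-C3 with a bond order of 2.18 and C5-C3 with a bond order of 1.28. Counted as progress, C7-C5 has covered 38% of the way to its product bond order, and C7-C4 has covered 65% of the way to its product bond order. On average the two forming and breaking bonds stand at 52% of their change in bond order. As to where the saddle point lies on the path, the blind forecast that the transition state would be central holds: this is a central transition state.

What remains is the energy. The convention comes before the numbers: what follows is electronic energy at ωB97M-V/def2-TZVP on geometries from B3LYP-D3(BJ)/def2-SVP in the gas phase wherever nothing else is named, with each barrier counted from the minimum at the reactant end of the path. Between the two minima the calculation gives a reaction energy of 4.0 kcal/mol in electronic energy between the minima at the two ends of the path at ωB97M-V/def2-TZVP//B3LYP-D3(BJ)/def2-SVP in the gas phase. At this level the step is more uphill than the forecaster's guess of close to thermoneutral. The climb to the four-membered ring of reacting atoms comes out as a barrier in electronic energy above the minimum at the reactant end of the path at ωB97M-V/def2-TZVP//B3LYP-D3(BJ)/def2-SVP in the gas phase that comes to 64.0 kcal/mol. The blind forecast of 45.0 kcal/mol for the barrier in electronic energy above the minimum at the reactant end of the path at ωB97M-V/def2-TZVP//B3LYP-D3(BJ)/def2-SVP in the gas phase was 19.0 kcal/mol too low.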